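`COC(=O)C[N+:9](=[CH2:2])[O-:6].C/[CH:7]=[CH:5]\CC#N`

What happens to this cycloaddition when the group on N9 is changed?

Only one thing differs between the two reactions: the group on N9. The (methoxycarbonyl)methyl member is drawn as `COC(=O)C[N+:9](=[CH2:2])[O-:6].C/[CH:7]=[CH:5]\CC#N>>COC(=O)C[N:9]1[CH2:2][C@H:5](CC#N)[C@H:7](C)[O:6]1`, and the phenyl member as `c1ccc([N+:9](=[CH2:2])[O-:6])cc1.C/[CH:7]=[CH:5]\CC#N>>C[C@@H:7]1[O:6][N:9](c2ccccc2)[CH2:2][C@@H:5]1CC#N`. The alkene partner, `C/[CH:7]=[CH:5]\CC#N`, is the same in both, with a methyl group on C7 and a cyanomethyl chain on C5. In the phenyl member a ring carbon of the phenyl group is bonded straight to N9. In the other member a methylene stands between N9 and the ester group.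

Now read the bonds off the drawings. Two bonds form, C2-C5 and O6-C7, and a ring of five atoms closes: N9, C2, C5, C7 and O6. C2-N9 drops to a single bond, C5-C7 drops to a single bond, and the formal charges on N9 and O6 are gone in the product. N9 takes on no new bond itself, yet it is bonded directly to C2 and O6, the two atoms of the dipole that do. So the change sits next to both reacting ends of the dipole.

That leaves some open questions. How high is the barrier in each member? What do the two transition states look like? Where does each reaction end?

Start with the barrier. Here the level is ωB97M-V/def2-TZVP//B3LYP-D3(BJ)/def2-SVP in the gas phase, energies are told in electronic energy and a barrier is measured from the separated molecules, save where something else is named. In the calculation, going from the phenyl member to the (methoxycarbonyl)methyl member raises the barrier in electronic energy above the separated molecules at ωB97M-V/def2-TZVP//B3LYP-D3(BJ)/def2-SVP in the gas phase by 2.9 kcal/mol, from 7.0 kcal/mol to 9.9 kcal/mol.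

Next, the transition states, both of them exo in the calculation. The group stands next to C2 and O6. The things to ask about are C2-C5, O6-C7 and the charges on the four atoms that join. By bond order is meant the Wiberg bond order in the IAO basis, by charge the IAO charge, at B3LYP-D3(BJ)/def2-SVP. What do the distances and charges look like when the two members are set side by side? The two members are about the same in the C2-C5 distance, the O6-C7 distance, the charge on C2, the charge on O6, the charge on C5 and the charge on C7, all at the transition state.

Where on the path do these saddle points stand? For this pair, the transition state is early in both members.

How evenly do the two new bonds come along? On this point the calculation finds that C2-C5 and O6-C7 are about equally far along at the transition state of the (methoxycarbonyl)methyl member.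

Now the end of the step, with the ring closed. Comparing the two products with their starting molecules, the reaction energy in electronic energy between the separate, relaxed molecules of the two sides at ωB97M-V/def2-TZVP//B3LYP-D3(BJ)/def2-SVP in the gas phase for the phenyl member, -40.2 kcal/mol, and that for the (methoxycarbonyl)methyl member, -39.5 kcal/mol, are about the same.

One more look at the two barriers, this time with the energies from the geometry's own level: the barrier in electronic energy above the separated molecules at B3LYP-D3(BJ)/def2-SVP in the gas phase for the (methoxycarbonyl)methyl member, 3.8 kcal/mol, is higher than that for the phenyl member, 1.4 kcal/mol.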